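A: Look at what sits on the reacting atoms in `CCCc1cc[c:5]([O:8][C:4](SC)=[S:2])cc1>>CCCc1cc[c:5]([S:2][C:4](SC)=[O:8])cc1`. On the left, C5 is a ring carbon with a propyl group para to it. C5 carries O8, and O8 is joined to C4. C4 has a double bond to S2 and also bears a methylthio group.

B: And on the right?

A: S2 now sits on C5, O8 is doubly bonded to C4, and the methylthio and propyl groups stay where they were.

The step drawn here, read from left to right, is a 1,3 shift of an aryl group from oxygen to sulfur in O-aryl thiono compounds.

B: Which bonds have to change?

A: C5-S2 forms and C5-O8 breaks. O8-C4 rises to a double bond, and C4-S2 drops to a single bond.

B: Where were the structures found?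

A: The saddle point and the minima on both sides were optimised at B3LYP-D3(BJ)/def2-SVP. Every other level is a single point on those geometries.

B: That leaves two questions. How high is the barrier, and how far does its number differ from level to level?

A: Unless something else is named, barriers are counted from the reactant at its lowest located minimum and given in electronic energy, in the gas phase, at B3LYP-D3(BJ)/def2-SVP. Take the single points one functional after another.

B: What does the first one do to the barrier?

A: With B3LYP-D3(BJ)/def2-SVP as the reference, M06-2X/6-31G(d)//B3LYP-D3(BJ)/def2-SVP gives a barrier, counted from the reactant at its lowest located minimum, that is 5.1 kcal/mol higher, in electronic energy in the gas phase.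

B: And the second?

A: With B3LYP-D3(BJ)/def2-SVP as the reference, ωB97X-D/6-311+G(d,p)//B3LYP-D3(BJ)/def2-SVP gives a barrier, counted from the reactant at its lowest located minimum, that is 1.7 kcal/mol higher, in electronic energy in the gas phase.

B: What are the barriers themselves?

A: For this saddle point, with the saddle point and the minima on both sides kept as optimised at B3LYP-D3(BJ)/def2-SVP, the barrier in electronic energy above the reactant at its lowest located minimum in the gas phase comes to 41.1 kcal/mol at B3LYP-D3(BJ)/def2-SVP, 46.2 kcal/mol at M06-2X/6-31G(d) and 42.8 kcal/mol at ωB97X-D/6-311+G(d,p).

B: Now the product. Where does it lie relative to the reactant?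

A: The geometry's own level gives a -13.3 kcal/mol reaction energy in electronic energy between the reactant and the product, each at its lowest located minimum at B3LYP-D3(BJ)/def2-SVP in the gas phase.

B: And the two single points, in the same order?

A: The first yields a -11.6 kcal/mol reaction energy in electronic energy between the reactant and the product, each at its lowest located minimum at M06-2X/6-31G(d)//B3LYP-D3(BJ)/def2-SVP in the gas phase. The second yields a -15.1 kcal/mol reaction energy in electronic energy between the reactant and the product, each at its lowest located minimum at ωB97X-D/6-311+G(d,p)//B3LYP-D3(BJ)/def2-SVP in the gas phase.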